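I start with what sits where in `CO[C:5](=[CH2:6])/[CH:3]=[CH:7]/COC/[CH:1]=[CH:2]/Cl>>CO[C:5]1=[CH:3][C@@H:7]2COC[C@H:1]2[C@H:2](Cl)[CH2:6]1`. C5 carries a methoxy group. C2 carries a chlorine. C7 and C1 are tied by a chain of methylene, oxygen, methylene. C6 is a bare methylene end.

Next, the bonds. Two bonds form: C6-C2 and C7-C1. C5-C3 rises to a double bond, while C6-C5, C3-C7 and C2-C1 each drop to a single bond. The product is a six-membered ring fused to a five-membered ring that holds one oxygen.

As drawn, from left to right, this step is an intramolecular Diels-Alder reaction.

What would one expect from these structures? The forecaster reasoned that the chlorine would leave its alkene only mildly poor in electrons. It expected a weak polar push from the pairing with the methoxy diene. It thought the tether would help by holding the partners near each other. It expected the short tether to exact a price in the forming ring. It expected the diene to pay for giving up its planar conjugation. It judged that the barrier should lie somewhat above that of an activated intermolecular cycloaddition. The forecaster reasoned that trading two pi bonds for two sigma bonds should be strongly favourable. It expected the fused rings to give some of that back.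

Now I need an energy. Here is my convention: here the level is ωB97M-V/def2-TZVP//B3LYP-D3(BJ)/def2-SVP in the gas phase, energies are told in electronic energy and a barrier is measured from the reactant at its lowest located minimum, save where something else is named.

The calculation lands on a barrier that comes to 32.2 kcal/mol in electronic energy above the reactant at its lowest located minimum at ωB97M-V/def2-TZVP//B3LYP-D3(BJ)/def2-SVP in the gas phase. On the height of the climb, the blind forecast of 27.0 kcal/mol for the barrier in electronic energy above the reactant at its lowest located minimum at ωB97M-V/def2-TZVP//B3LYP-D3(BJ)/def2-SVP in the gas phase came out 5.2 kcal/mol too low.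

I go on to the other kinds of energy, one at a time. Zero-point energy is the vibrational energy a molecule keeps even at absolute zero. With that term I reach a barrier that comes to 32.7 kcal/mol in electronic energy with zero-point energy above the reactant at its lowest located minimum at ωB97M-V/def2-TZVP//B3LYP-D3(BJ)/def2-SVP in the gas phase. Enthalpy gives a barrier that comes to 31.5 kcal/mol in enthalpy above the reactant at its lowest located minimum at ωB97M-V/def2-TZVP//B3LYP-D3(BJ)/def2-SVP in the gas phase. The harmonic treatment gives a barrier that comes to 35.7 kcal/mol in free energy (harmonic, 1 atm) above the reactant at its lowest located minimum at ωB97M-V/def2-TZVP//B3LYP-D3(BJ)/def2-SVP in the gas phase. Treating the low modes after Grimme, I get a barrier that comes to 34.7 kcal/mol in free energy (low modes after Grimme, 1 atm) above the reactant at its lowest located minimum at ωB97M-V/def2-TZVP//B3LYP-D3(BJ)/def2-SVP in the gas phase.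

Next I switch the standard state. The harmonic treatment now gives a barrier that comes to 35.7 kcal/mol in free energy (harmonic, 1 M) above the reactant at its lowest located minimum at ωB97M-V/def2-TZVP//B3LYP-D3(BJ)/def2-SVP in the gas phase. The Grimme treatment gives a barrier that comes to 34.7 kcal/mol in free energy (low modes after Grimme, 1 M) above the reactant at its lowest located minimum at ωB97M-V/def2-TZVP//B3LYP-D3(BJ)/def2-SVP in the gas phase.

Now the starting point. Until now the count began at the reactant's lowest minimum. The path has a minimum of its own at the reactant end. From that start I get a barrier that comes to 30.1 kcal/mol in electronic energy above the minimum at the reactant end of the path at ωB97M-V/def2-TZVP//B3LYP-D3(BJ)/def2-SVP in the gas phase.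

Last, where the step leads. The path has a -36.4 kcal/mol reaction energy in electronic energy between the minima at the two ends of the path at ωB97M-V/def2-TZVP//B3LYP-D3(BJ)/def2-SVP in the gas phase. It also has a -33.9 kcal/mol reaction energy in electronic energy between the minima at the two ends of the path at B3LYP-D3(BJ)/def2-SVP in the gas phase. The step has a -38.6 kcal/mol reaction energy in electronic energy between the reactant and the product, each at its lowest located minimum at ωB97M-V/def2-TZVP//B3LYP-D3(BJ)/def2-SVP in the gas phase. The blind forecast of -32.0 kcal/mol for the reaction energy in electronic energy between the reactant and the product, each at its lowest located minimum at ωB97M-V/def2-TZVP//B3LYP-D3(BJ)/def2-SVP in the gas phase came out 6.6 kcal/mol too high.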